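`COc1ccc(C#Cc2ccc(C(=O)[N:4]3[CH2:3][CH2:5][C:1]([OH:2])([CH3:6])[CH2:7][CH2:8]3)cc2)cc1`

The ring C3-C5-C1-C7-C8-N4 is what moves, and I look there first. Here is the whole molecule: `COc1ccc(C#Cc2ccc(C(=O)[N:4]3[CH2:3][CH2:5][C:1]([OH:2])([CH3:6])[CH2:7][CH2:8]3)cc2)cc1`. I walk around the ring. C1 sits opposite N4. It carries a hydroxyl, O2, and a methyl, C6, both on the same carbon. C5 and C7 flank C1. C3 and C8 flank N4. All four are plain methylene carbons. N4 is the ring nitrogen, and it carries the carbonyl of an amide. Beyond that carbonyl I find a benzene ring, then an alkyne, then a second benzene ring with a methoxy group at its far end. That rod hangs off the ring at N4. Geometries and energies come from OrbMol v2, a neural network potential. I keep the labels in front of me and write down what the drawing leaves open. Which group on C1 takes the axial seat, the methyl or the hydroxyl? What shape does the ring reach after the chair? Does N4 go flatter on the way? How does the pucker of the ring change? How high is the climb? Does the ring end above where it began? How does the way back compare? Now I take these in turn. The step is a piperidine ring passing out of its chair. In the chair, C6 on C1 is equatorial and O2 on C1 is axial. The ring sets out as a chair and finishes as a twist-boat. The angle sum at N4 moves from about 355° through 359° at the saddle point to about 355°. In the chair the total pucker of the ring is 0.56 Å, at the saddle point 0.57 Å, in the twist-boat 0.76 Å. The potential approximates ωB97M-V in def2-TZVPD. Now I turn to the energies. The scale is gas-phase electronic energy, from the starting minimum. I read a barrier of 9.0 kcal/mol. The path started from a single initial conformer. I also note 4.9 kcal/mol for the reverse step. The second minimum sits 4.1 kcal/mol above the first. The other chair lies beyond this step and was not calculated. A chair with an axial group need not be the lower of the ring's two chairs.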